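`CC[C@:1]1(C2CCC2)[CH2:4][C:5](=O)[O:8]1>>CC[C:1](C1CCC1)=[CH2:4].O=[C:5]=[O:8]`

`CC[C@@:1]1(c2cc(F)cc(F)c2)[CH2:4][C:5](=O)[O:8]1>>CC[C:1](c1cc(F)cc(F)c1)=[CH2:4].O=[C:5]=[O:8]`

Each of the two reactions drawn here, read from left to right, is a loss of carbon dioxide from a beta-lactone ([2+2] cycloreversion to an alkene).

The cyclobutyl member and the 3,5-difluorophenyl member share the same ring and the same bond changes. Each reactant is a four-membered lactone. Its ring is built from C1, C4, C5 and O8. C1 is a quaternary carbon, bonded to the ring oxygen O8 and to the methylene carbon C4, and it also bears an ethyl group in each reactant. C5 is the carbonyl carbon, bonded to C4 and O8 and carrying the exocyclic carbonyl oxygen.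

As drawn, two bonds of the ring break and none forms between atoms that were apart. C4-C5 breaks. C1-O8 breaks. C4-C1 rises to a double bond, and O8-C5 rises to a double bond.

The one group that is changed is the remaining substituent on C1. In the cyclobutyl member it is a saturated four-membered carbocycle, attached through one of its ring carbons. In the 3,5-difluorophenyl member it is a benzene ring, attached through one ring carbon and bearing fluorine at the two positions meta to that carbon. This group sits directly on C1, an atom that loses a bond in the reaction.

Each reaction gives two products. One is carbon dioxide, made up of C5, O8 and the carbonyl oxygen. The other is an alkene in which C1 bears the ethyl group and the varied group, and C4 is a terminal methylene end.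

The two barriers have the same kind of zero: the reactant at its lowest located minimum; gaps of 1.0 kcal/mol or less are left uncalled; electronic energy and the gas phase apply to every barrier here; each structure is the one optimised at B3LYP-D3(BJ)/def2-SVP, whatever the level of its energy.

At B3LYP/def2-SVP one finds a barrier of 32.8 kcal/mol for the cyclobutyl member and of 34.5 kcal/mol for the 3,5-difluorophenyl member, a gap of 1.7 kcal/mol with the cyclobutyl member as the lower.

The cyclobutyl member comes to a barrier of 31.9 kcal/mol at B3LYP-D3(BJ)/def2-SVP, the 3,5-difluorophenyl member to one of 34.0 kcal/mol, a gap of 2.1 kcal/mol with the cyclobutyl member as the lower.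

The change from B3LYP/def2-SVP to B3LYP-D3(BJ)/def2-SVP moves the cyclobutyl member's barrier by -0.9 kcal/mol and the 3,5-difluorophenyl member's by -0.5 kcal/mol; the gap between the two, counted as the 3,5-difluorophenyl member's barrier less the cyclobutyl member's, changes from +1.7 kcal/mol to +2.1 kcal/mol, by 0.4 kcal/mol.

For the 196 pairs counted in this class, which 106 reactions make up, by size, the median move is 0.7 kcal/mol for a barrier and 0.2 kcal/mol for a gap, and eight gaps of ten move by 0.4 kcal/mol or less; the order that is called at B3LYP/def2-SVP, in 147 pairs, stands at B3LYP-D3(BJ)/def2-SVP in 144, is turned round in none and is too close to call in 3; the count takes in this pair too.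

Where a further pair of the class comes in, what the gap is at B3LYP/def2-SVP serves as the estimate at B3LYP-D3(BJ)/def2-SVP, and eight of ten stay within 0.4 kcal/mol of that; against a gap's 0.2 kcal/mol, a barrier's own median move is 0.7 kcal/mol: twice as much or more; these numbers are on the change of level alone, not on how true either level is.

With 0.4 kcal/mol, the move of this pair's gap lies within the allowance of 0.4 kcal/mol; and the order stands: the lower barrier is the cyclobutyl member's at B3LYP/def2-SVP and at B3LYP-D3(BJ)/def2-SVP.

How often such an estimate holds was counted on some computed cases of the class; for further cases it may hold less often.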